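`C[N-:3][N+:4]#[C:5]C(F)(F)F.C/[CH:9]=[CH:6]/CO>>C[N:3]1[N:4]=[C:5](C(F)(F)F)[C@H:6](CO)[C@H:9]1C`

`C[N-:3][N+:4]#[C:5]C(F)(F)F.C/[CH:6]=[CH:9]/C>>C[N:3]1[N:4]=[C:5](C(F)(F)F)[C@@H:6](C)[C@@H:9]1C`

Taken from left to right as drawn, the one reaction is a 1,3-dipolar cycloaddition of a nitrile imine to an alkene and so is the other.

Same in both: the nitrile imine on the left-hand side, a chain of N3, N4 and C5 with a methyl group on N3 and a trifluoromethyl group on C5, drawn with a negative charge on N3 and a positive charge on N4. Its partner on the left is an open-chain alkene with the double bond C6-C9, and C9 carries a methyl group. The right-hand side of each reaction is one molecule, a five-membered ring of N3, N4, C5, C6 and C9. Two bonds are new there, C5-C6 and N3-C9, and they close the ring. No bond is gone outright in the drawing. C6-C9 drops to a single bond, C5-N4 is drawn triple on the left and double on the right, and the two formal charges are gone. The one group that is changed sits on C6. The hydroxymethyl member has a hydroxymethyl group there, the methyl member a methyl group, on the alkene and in the ring alike. Either way the changed group stands directly on an atom whose bonds change, and the oxygen of the hydroxymethyl group lies two bonds from C6.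

Neither the kind of energy nor the level changes: each number is an electronic reaction energy at B3LYP-D3(BJ)/def2-SVP; the four numbers rest on the structures optimised in the gas phase; reaction energies are ranked with their signs, the more negative being the lower, and not ranked at 1.0 kcal/mol or less apart; either member's reaction energy is a difference between the separate, relaxed molecules of the two sides: right-hand side less left-hand side.

In the gas phase, -74.6 kcal/mol is computed as the reaction energy of the hydroxymethyl member, -71.1 kcal/mol as that of the methyl member; the hydroxymethyl member's reaction energy is the lower of the two, by 3.5 kcal/mol.

In a conductor-like polarizable continuum model of acetonitrile the reaction energy of the hydroxymethyl member is -72.8 kcal/mol and that of the methyl member -71.0 kcal/mol; the two differ by 1.8 kcal/mol, with the hydroxymethyl member the lower.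

Run the methyl member's reaction forwards and the hydroxymethyl member's backwards, on paper: the energy of that exchange is the methyl member's reaction energy less the hydroxymethyl member's.

The hydroxymethyl member's reaction energy shifts by +1.8 kcal/mol between the gas phase and the conductor-like model of acetonitrile; the methyl member's shifts by +0.1 kcal/mol; the difference between the two changes by 1.7 kcal/mol, from +3.5 kcal/mol to +1.8 kcal/mol.

Within the class (149 counted pairs from 178 reactions), by size, reaction energies shift by 1.1 kcal/mol in the median and differences change by 0.8 kcal/mol; eight in ten differences change by no more than 1.2 kcal/mol; 101 pairs can be ranked in the gas phase, and in the conductor-like model of acetonitrile the ranking is unchanged in 87, reversed in none and lost, as too close, in 14; that count includes this pair.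

If a further pair from the class is to be judged, the difference in the conductor-like model of acetonitrile can be put equal to the one in the gas phase, a rule that is off by 1.2 kcal/mol or less eight times out of ten; in 87 of the 101 ranked pairs the lower member stays the same; for a single reaction energy the median shift is 1.1 kcal/mol, above the difference's 0.8 kcal/mol yet under two times that; what is measured is the change of medium, not the error of the continuum model.

This pair's own difference changes by 1.7 kcal/mol between the two settings, outside the rule's 1.2 kcal/mol; in the gas phase as in the conductor-like model of acetonitrile, the lower reaction energy belongs to the hydroxymethyl member.

How often such an estimate holds was counted on some computed cases of the class; for further cases it may hold less often.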